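Notes to self on `[H]/N=[C:8](C)\[N:1]=[C:3](\C)[O:2]C>>[H]/N=[C:8](/C)[O:2]C.C[C:3]#[N:1]`. Read the drawing before anything else. C8 carries a methyl group and the imine nitrogen with its hydrogen, and it is singly bonded to N1. N1 is doubly bonded to C3, and C3 carries a methyl group and the methoxy oxygen O2. So the chain C8, N1, C3, O2 is what reacts, and O2 keeps its own methyl group on both sides.

What has to change? C8-O2 forms. C8-N1 breaks and C3-O2 breaks. In the products `[H]/N=[C:8](/C)[O:2]C` holds the methoxy group on C8, and `C[C:3]#[N:1]` holds C3 and N1 joined by a triple bond. The four reacting atoms make a ring of four at the saddle point. Open questions: how long are the three bonds there, and how does the forming bond compare with the breaking ones?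

Bond orders (Wiberg, IAO basis) and IAO charges are ours, at B3LYP-D3(BJ)/def2-SVP on the geometries of the RGD1 data set. The saddle point and the energies are that set's own: electronic energies at B3LYP-D3/TZVP in the gas phase, each side as the set optimised it, each molecule on its own. The set assigned the saddle point to this reaction with a trained classifier, and it reports no path followed from it at a DFT level.

On the geometry, the optimised saddle point has C8-O2 at 1.88 Å and C8-N1 at 2.00 Å and C3-O2 at 1.81 Å at the transition state. Next question: how much bonding sits in each contact? The answer for the new bond is a bond order of 0.41 for C8-O2, and for the two breaking bonds the bond order of C3-O2 at the transition state, 0.42, is larger than that of C8-N1, 0.34. The bond that becomes the nitrile shows a bond order of 2.37 for C3-N1 at the transition state.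

How do these translate into shares of change? For the forming bond, C8-O2 stands at 40% of its change in bond order. Set against the bond to nitrogen, C8-N1 is further along than C8-O2 at the transition state, and likewise C3-O2 is further along than C8-O2 at the transition state. Averaged, the three forming and breaking bonds have made 56% of their change in bond order on average at the transition state, and this is a central transition state.

Now the energies. How high is the climb? The calculation finds a barrier of 64.7 kcal/mol above the reactant. Comparing the two sides gives a 3.3 kcal/mol reaction energy. For the way back there is a reverse barrier above the separate products that comes to 61.4 kcal/mol.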